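The same two molecules, `CC(=O)[N-:4]/[N+:1](C)=[N:2]/C` and `C1CC1[C:3]#[CH:9]`, can join in two orientations, and the paths differ in which alkyne carbon meets which terminal nitrogen. In the first molecule, N4 carries the acetyl group and a formal negative charge, N1 carries a methyl group and a formal positive charge, and N2, doubly bonded to N1, carries the second methyl group. In the second molecule, C3 bears the cyclopropyl group, C9 bears the terminal hydrogen, and a triple bond links the two carbons. Path 1 is `CC(=O)[N-:4]/[N+:1](C)=[N:2]/C.C1CC1[C:3]#[CH:9]>>CC(=O)[N:4]1[N:1](C)[N:2](C)[CH:9]=[C:3]1C1CC1`: N2-C9 and N4-C3 form, and the cyclopropyl group ends up on the ring carbon bonded to N4. Path 2 is `CC(=O)[N-:4]/[N+:1](C)=[N:2]/C.C1CC1[C:3]#[CH:9]>>CC(=O)[N:4]1[N:1](C)[N:2](C)[C:3](C2CC2)=[CH:9]1`: N2-C3 and N4-C9 form, and the cyclopropyl group ends up on the ring carbon bonded to N2. Both products hold a five-membered ring built from the three nitrogens and the two alkyne carbons. On both paths N2-N1 drops to a single bond and C3-C9 drops to a double bond.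

Three questions are open. How far apart are the new partners at each transition state? How high is each barrier? Where do the two transition states differ in charge?

On the measures used below, charges are IAO charges and bond orders are Wiberg bond orders in the IAO basis, at B3LYP-D3(BJ)/def2-SVP. Which of the two forming bonds is the shorter at each transition state? N2-C9 at the transition state of path 1, 2.07 Å, is shorter than N4-C3, 2.31 Å. For the opposite orientation, N4-C9 at the transition state of path 2, 2.08 Å, is shorter than N2-C3, 2.23 Å. As for their position, the transition state is early in both paths.

The energies come next, and energies are given in electronic energy at ωB97M-V/def2-TZVP//B3LYP-D3(BJ)/def2-SVP in the gas phase, unless something else is named, and a barrier is counted from the separated molecules. For the two heights, from path 1 to path 2 the barrier in electronic energy above the separated molecules at ωB97M-V/def2-TZVP//B3LYP-D3(BJ)/def2-SVP in the gas phase goes up by 3.8 kcal/mol, from 11.6 kcal/mol to 15.4 kcal/mol. Path 1 is favoured over path 2, of the paths computed. Alongside these numbers, the barrier in electronic energy above the separated molecules at B3LYP-D3(BJ)/def2-SVP in the gas phase on path 1, 5.3 kcal/mol, is lower than that on path 2, 8.6 kcal/mol. And the two products? The reaction energy in electronic energy between the separate, relaxed molecules of the two sides at ωB97M-V/def2-TZVP//B3LYP-D3(BJ)/def2-SVP in the gas phase on path 1, -64.5 kcal/mol, is higher than that on path 2, -65.8 kcal/mol.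

What remains is the charge distribution at the two transition states, atom by atom. The alkyne carbons carry -0.23 e on C9 at the transition state of path 1 and 0.00 e on C3. The same two carbons carry -0.19 e on C9 at the transition state of path 2 and -0.04 e on C3. At the methyl-bearing terminal nitrogen, the charge on N2 at the transition state of path 1, -0.20 e, and that at the transition state of path 2, -0.18 e, are about the same. At the acetyl-bearing terminal nitrogen, the charge on N4 at the transition state of path 1, -0.28 e, is more negative than that at the transition state of path 2, -0.22 e. Does the charge on N4 at the transition state go along with the barrier? In this pair the lower barrier in electronic energy above the separated molecules at ωB97M-V/def2-TZVP//B3LYP-D3(BJ)/def2-SVP in the gas phase goes with the more negative charge on N4 at the transition state.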